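What sits on the reacting atoms, as drawn? The reaction is `F/[CH:1]=[CH:2]/[CH:4]=[CH2:8].CC[C:6](C=O)=[CH2:5]>>CC[C@@:6]1(C=O)[CH2:8][CH:4]=[CH:2][C@@H:1](F)[CH2:5]1`. C1 carries a fluorine, and C8 at the far end of that chain is a methylene end. On the other partner C5 is also a methylene end, while C6 carries an ethyl group and a formyl group. As drawn, from left to right, this step is a Diels-Alder reaction.

What has to change? The new bonds are C8-C6 and C1-C5, so two bonds form and a six-membered ring closes. C4-C2 rises to a double bond, while C8-C4, C2-C1 and C6-C5 each drop to a single bond.

What barrier should one expect from the structures alone? The forecaster reasoned that C6 would become a quaternary carbon. It expected the ethyl group to be pushed against the approaching C8. The forecaster judged the pairing of C1 with C5 to be a poorer electronic match than the alternative. It concluded that these features would lift the barrier above that of a bare diene and dienophile.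

What of the energy of the whole step? The forecaster reasoned that turning two carbon-carbon pi bonds into two new single bonds should release energy. It expected the lost conjugation at the carbonyl to temper that release, along with the quaternary centre and the fluorine's move to a saturated carbon.

Any number needs a convention first: the level is ωB97M-V/def2-TZVP//B3LYP-D3(BJ)/def2-SVP in the gas phase, the energies are given in electronic energy and a barrier is counted from the separated molecules, unless something else is named. The calculation gives a 19.8 kcal/mol barrier above the separated molecules, in electronic energy at ωB97M-V/def2-TZVP//B3LYP-D3(BJ)/def2-SVP in the gas phase. The blind forecast of 24.0 kcal/mol for the barrier in electronic energy above the separated molecules at ωB97M-V/def2-TZVP//B3LYP-D3(BJ)/def2-SVP in the gas phase proved 4.2 kcal/mol too high.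

Does that number depend on where the count starts? The minimum at the reactant end of the path offers another start, which yields an 18.7 kcal/mol barrier above the complex of the two partners, in electronic energy at ωB97M-V/def2-TZVP//B3LYP-D3(BJ)/def2-SVP in the gas phase. And at the level of the geometries themselves? The barrier in electronic energy at B3LYP-D3(BJ)/def2-SVP in the gas phase counted from the complex of the two partners and that counted from the separated molecules lie 0.7 kcal/mol apart, which counts as about the same. One caution: in a basis of this size each partner borrows the other's basis functions once the two are close, which lowers the complex and the transition state by a few kcal/mol against the separated molecules (basis-set superposition).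

What happens when only the method changes? With the saddle point and the minima on both sides kept as optimised at B3LYP-D3(BJ)/def2-SVP, the barrier in electronic energy above the separated molecules in the gas phase comes to 12.9 kcal/mol at B3LYP-D3(BJ)/def2-SVP, 21.7 kcal/mol at B3LYP/6-31G(d), 15.0 kcal/mol at M06-2X/6-31G(d), 16.8 kcal/mol at ωB97X-D/def2-SVP and 19.8 kcal/mol at ωB97M-V/def2-TZVP. Each of these values can also be read as a step away from the first one. Going from B3LYP-D3(BJ)/def2-SVP to B3LYP/6-31G(d)//B3LYP-D3(BJ)/def2-SVP, in electronic energy in the gas phase, raises the barrier, counted from the separated molecules, by 8.8 kcal/mol. Next, going from B3LYP-D3(BJ)/def2-SVP to M06-2X/6-31G(d)//B3LYP-D3(BJ)/def2-SVP, in electronic energy in the gas phase, raises the barrier, counted from the separated molecules, by 2.1 kcal/mol. Then going from B3LYP-D3(BJ)/def2-SVP to ωB97X-D/def2-SVP//B3LYP-D3(BJ)/def2-SVP, in electronic energy in the gas phase, raises the barrier, counted from the separated molecules, by 3.9 kcal/mol.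

Does a surrounding medium move the saddle point? With acetonitrile around the molecules, the barrier, counted from the separated molecules, moves by 0.5 kcal/mol on the way from the gas phase into a conductor-like polarizable continuum model of acetonitrile, at B3LYP-D3(BJ)/def2-SVP, in electronic energy: the two values count as about the same, and the barrier, counted from the separated molecules, moves by 0.0 kcal/mol on the way from the gas phase into the SMD (solvation model based on density) continuum model of acetonitrile, at B3LYP-D3(BJ)/def2-SVP, in electronic energy: the two values count as about the same. With toluene in its place, the barrier, counted from the separated molecules, moves by 0.3 kcal/mol on the way from the gas phase into a conductor-like polarizable continuum model of toluene, at B3LYP-D3(BJ)/def2-SVP, in electronic energy: the two values count as about the same, and the barrier, counted from the separated molecules, moves by 0.1 kcal/mol on the way from the gas phase into the SMD (solvation model based on density) continuum model of toluene, at B3LYP-D3(BJ)/def2-SVP, in electronic energy: the two values count as about the same.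

Where does the step lead? The calculation arrives at a reaction energy that comes to -44.2 kcal/mol between the separate, relaxed molecules of the two sides, in electronic energy at ωB97M-V/def2-TZVP//B3LYP-D3(BJ)/def2-SVP in the gas phase. The blind forecast of -33.0 kcal/mol for the reaction energy in electronic energy between the separate, relaxed molecules of the two sides at ωB97M-V/def2-TZVP//B3LYP-D3(BJ)/def2-SVP in the gas phase proved 11.2 kcal/mol too high. The path itself closes with a reaction energy that comes to -45.3 kcal/mol between the minima at the two ends of the path, in electronic energy at ωB97M-V/def2-TZVP//B3LYP-D3(BJ)/def2-SVP in the gas phase.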